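Let us put on the board what the forecaster could see: the reactant `C[C:1](=O)[CH2:6]N[C:3](N)=[O:2]`, the product `C[C:1](=O)[O:2][C:3]1(N)N[CH2:6]1`, the list of bonds that change, and the method to be used. What it could not see is any number from the calculation, neither a geometry nor an energy.

We read the drawings ourselves. In the reactant the acetyl carbon C1 is bonded to the methylene carbon C6, and C6 is bonded to a nitrogen that carries the urea carbon C3. Between the two pictures C6-C1 breaks, C1-O2 forms, and C6-C3 forms. C6, C3 and the nitrogen between them make a three-membered ring in the product, and the acetyl group sits on oxygen as an ester group. The reacting atoms C1, C6, C3 and O2 form a ring of four atoms at the saddle point.

Now the forecast. The forecaster reasoned that the breaking carbon-carbon bond is an ordinary strong single bond. It reasoned that C6 would have to share itself between two carbons at the saddle point while also attached to nitrogen. The forecaster argued that C3 would give up its amide-like conjugation and that O2 would give up its double bond. The forecaster thought that nothing in the reactant offers a partner for an easier polar mechanism, so it expected a barrier above that of ordinary acyl transfers. The forecaster judged the product to be the less stable side, so the transition state should look like the product. It expected C6-C1 to be substantially stretched there, and it expected C6-C3 to be somewhat shorter than that.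

We turn to the geometry. The saddle point shows 1.93 Å for C6-C3 and 1.55 Å for C1-O2 and 2.19 Å for C6-C1 at the transition state. For the electronic side we need a convention: by bond order is meant the Wiberg bond order in the IAO basis, by charge the IAO charge, at B3LYP-D3(BJ)/def2-SVP on the data set's geometries. On how far the two bonds at C6 have come: C6-C1 has made 67% of its change in bond order at the transition state, and C6-C3 has made 37% of its change in bond order. For the acyl transfer to oxygen, C1-O2 has made 62% of its change in bond order. Over the whole set, the three forming and breaking bonds have made 55% of their change in bond order on average. The calculation also gives a C3-O2 bond order of 1.13.

Next we ask how high the saddle point stands. Before any energy goes on the board, the convention: energies are given in electronic energy at B3LYP-D3/TZVP in the gas phase, unless something else is named, and a barrier is counted from the reactant as the data set optimised it on its own. The energies are the RGD1 data set's own, at B3LYP-D3/TZVP; the set assigned the saddle point to this reaction with a trained classifier and reports no path followed from it at a DFT level; bond orders and charges are ours, at B3LYP-D3(BJ)/def2-SVP on the data set's geometries. The calculation gives a barrier of 85.3 kcal/mol in electronic energy at B3LYP-D3/TZVP in the gas phase (above the reactant as the data set optimised it on its own). Between the two sides it gives a reaction energy in electronic energy at B3LYP-D3/TZVP in the gas phase (between the molecules of the two sides, each as the data set optimised it on its own) that comes to 38.1 kcal/mol. For the way back it gives a reverse barrier of 47.2 kcal/mol in electronic energy at B3LYP-D3/TZVP in the gas phase (above the product as the data set optimised it on its own).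

Now we go through the items one at a time. On the barrier: the blind forecast of 72.0 kcal/mol for the barrier in electronic energy at B3LYP-D3/TZVP in the gas phase (above the reactant as the data set optimised it on its own) was 13.3 kcal/mol too low. On the forming ring bond: the blind forecast of 2.05 Å for C6-C3 at the transition state was 0.12 Å too long, which counts as a hit. On the breaking carbon-carbon bond: the forecast of 2.15 Å for C6-C1 was 0.04 Å too short, which counts as a hit. On the position of the saddle point: the blind forecast that the transition state would be late does not hold: this is a central transition state.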